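On the diene `C/[CH:2]=[CH:4]/[CH:1]=[CH2:3]`, a methyl group sits on the terminus C2, the other terminus C3 is a methylene end, and the inner carbons C1 and C4 carry hydrogen alone. On the dienophile `O=C1NC(=O)[CH:5]=[CH:9]1`, the alkene carbons C5 and C9 each carry one carbonyl group, and those two carbonyl groups are joined through the nitrogen of a five-membered ring. The whole change as drawn is `C/[CH:2]=[CH:4]/[CH:1]=[CH2:3].O=C1NC(=O)[CH:5]=[CH:9]1>>C[C@H:2]1[CH:4]=[CH:1][CH2:3][C@H:9]2C(=O)NC(=O)[C@@H:5]12`. Two bonds form, C3-C9 and C2-C5. C3-C1, C4-C2 and C9-C5 drop to single bonds, and C1-C4 rises to a double bond. The new ring of the product holds six carbons: C2, C4, C1, C3, C9 and C5.

The fork lies elsewhere: these bonds are common to both paths, and the paths go by the names endo and exo. On the endo path the rest of the dienophile's ring, the ring that holds C9 and C5, points towards the diene's two inner carbons, C1 and C4; on the exo path it points away from them. The reacting atoms form a ring of six atoms in either transition state. The endo path leads to `C[C@H:2]1[CH:4]=[CH:1][CH2:3][C@H:9]2C(=O)NC(=O)[C@@H:5]12` and the exo path to `C[C@@H:2]1[CH:4]=[CH:1][CH2:3][C@H:9]2C(=O)NC(=O)[C@@H:5]12`, two products drawn alike except at C2, where the configuration differs.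

The forecaster reasoned that the carbonyl framework of the ring could interact with the developing pi system of the diene on the endo path. It expected that the closer approach of the dipoles would also help that path. It thought that the methyl group on C2 would be pushed toward the carbonyl on C5 in the endo arrangement. The forecaster judged that this contact would be mild, because the methyl group would point outward along the diene. The exo arrangement should relax that contact and lose the favourable overlap. The forecaster expected that the favourable interaction would outweigh the contact between methyl and carbonyl. The forecaster expected that the endo path would have the lower barrier and guessed a size for the gap between the two barriers.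

The setting, unless another is named: electronic energy, ωB97M-V/def2-TZVP//B3LYP-D3(BJ)/def2-SVP, the gas phase, with a barrier measured from the separated molecules. On the order of the two barriers, the blind forecast that the endo path would have the lower barrier holds: the barrier in electronic energy above the separated molecules at ωB97M-V/def2-TZVP//B3LYP-D3(BJ)/def2-SVP in the gas phase on the exo path, 13.5 kcal/mol, is higher than that on the endo path, 11.1 kcal/mol. The blind forecast of 2.0 kcal/mol for the gap by which the endo path would lie below the other, both barriers taken in electronic energy above the separated molecules at ωB97M-V/def2-TZVP//B3LYP-D3(BJ)/def2-SVP in the gas phase, came out 0.4 kcal/mol too small, which counts as a hit.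

In the calculation, the barrier in electronic energy above the separated molecules at ωB97M-V/def2-TZVP//B3LYP-D3(BJ)/def2-SVP in the gas phase of the exo path lies 2.4 kcal/mol above that of the endo path, and the endo path is favoured over the exo path, of the paths computed. Turning from the saddle points to the products, the reaction energy in electronic energy between the separate, relaxed molecules of the two sides at ωB97M-V/def2-TZVP//B3LYP-D3(BJ)/def2-SVP in the gas phase on the endo path, -47.4 kcal/mol, and that on the exo path, -46.9 kcal/mol, are about the same.

The next question is how far each path has come at its transition state, and here by bond order is meant the Wiberg bond order in the IAO basis, by charge the IAO charge, at B3LYP-D3(BJ)/def2-SVP. On that question, the transition state is early in both paths. Bond by bond and atom by atom, the two paths are about the same in the share of its change in bond order that C3-C9 has made, the share of its change in bond order that C2-C5 has made, the charge on C3, the charge on C2, the charge on C9 and the charge on C5, all at the transition state.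

The same two saddle points also carry barriers from the method used for the geometries: the barrier in electronic energy above the separated molecules at B3LYP-D3(BJ)/def2-SVP in the gas phase on the exo path, 6.4 kcal/mol, is higher than that on the endo path, 4.4 kcal/mol.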